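Let us read the bonds that change off the drawing: `[O-]C(=C[N+:6]#[N:2])[NH2:8]>>O=c1c[n:6][nH:2][nH:8]1`. On the left we have an open chain: a diazonium group on a carbon, which is doubly bonded to a carbon bearing an oxide and an amino group. On the right stands a five-membered ring with a carbonyl group. N8-N2 forms, N2-H8 forms, and N8-H8 breaks.

Reactant end of the path, transition state, product end: in that order, the Wiberg orders (IAO basis, at B3LYP-D3(BJ)/def2-SVP) of the bonds that change: N8-N2 0.02, 0.68, 1.02; N2-H8 0.00, 0.50, 0.88; N8-H8 0.91, 0.36, 0.00; N6-N2 2.36, 1.50, 1.20.

A synchronicity of 1 would mean that the bonds that form or break (N8-N2, N2-H8 and N8-H8) have all gone through the same share of their change in bond order at the transition state; it is 0.96, and the bonds that only change their order are not counted in it.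

The transition state has a single imaginary frequency of 1657i cm-1; of the stretching of the three forming and breaking bonds in that mode N8-H8 makes up the largest share, 68%.

Atom by atom, the IAO charge, at B3LYP-D3(BJ)/def2-SVP, in e at the reactant end of the path, the transition state, the product end: N8 -0.50, -0.38, -0.27; N2 -0.11, -0.19, -0.11; H8 0.26, 0.31, 0.29; N6 0.22, -0.04, -0.15.

N6 is the inner nitrogen of the diazonium group, drawn with the formal positive charge on the left and bonded to the chain carbon on both sides of the arrow. In the calculation, the largest shift toward negative charge among the named atoms on the way to the transition state is N6's: 0.26 e.

N8 is the nitrogen of the amino group, attached to the carbon that carries the oxide; in the ring it keeps one hydrogen and sits beside the carbonyl carbon. Here the largest shift toward positive charge among the named atoms on the way to the transition state is N8's: 0.12 e.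

Two of the changing bonds end at N8, the new ring bond and the bond to the hydrogen H8 that it gives up.

Added up over the changing bonds that end at one atom, the Wiberg orders at the reactant end of the path, at the transition state and at the product end come to: N8 (N8-N2 and N8-H8): 0.93, 1.04, 1.02, at the transition state neither lowest nor highest by as much as 0.10.

For the closure of the chain to the ring with H8 passing between the two nitrogens, we get from the calculation a 63.3 kcal/mol barrier in electronic energy above the minimum at the reactant end of the path at ωB97M-V/def2-TZVP//B3LYP-D3(BJ)/def2-SVP in the gas phase.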